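`FC(F)[CH2:3][OH:6].CC(=O)OCC/[CH:5]=[N:4]/C`

Start with what sits on the reacting atoms. C3 carries the hydroxyl oxygen O6, which holds H6, and C3 also carries H3, a second hydrogen and a difluoromethyl group. C5 is the imine carbon, double-bonded to N4, and N4 bears a methyl group. An ester group stands two methylene groups away from C5.

As drawn, the reaction is `FC(F)[CH2:3][OH:6].CC(=O)OCC/[CH:5]=[N:4]/C>>FC(F)[CH:3]=[O:6].CC(=O)OCC[CH2:5][NH:4]C`. As drawn, from left to right, this step is an uncatalysed transfer of two hydrogens from an alcohol to an imine. Two bonds break, H3-C3 and O6-H6, and two bonds form, H3-C5 and H6-N4. C3-O6 rises to a double bond and C5-N4 drops to a single bond.

From these structures one would expect a hard reaction. The forecaster reasoned that the difluoromethyl group would pull electron density from the H3-C3 bond and make the loss of H3 costly. It expected a high barrier, with no acid or metal to polarise the imine and no help from the distant ester group. The forecaster argued that the same fluorines should make the proton on O6 more acidic, and that N4 would be the most basic site. It concluded that O6-H6 should change before H3-C5, with H6 moving to N4 and H3-C3 breaking as the costly part of the event. The forecaster pictured a path in two stages, and it expected the transition state to be central.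

For the calculation, unless the sentence names something else, read every energy as electronic energy at B3LYP-D3(BJ)/def2-SVP in the gas phase and every barrier as measured from the complex of the two partners. The bond orders are of Wiberg's kind, in the IAO basis.

The atoms to watch are H3 and H6: once 2% of the stretch of the path in which the bonds change lies behind, the electronic energy at B3LYP-D3(BJ)/def2-SVP in the gas phase has come to 17.1 kcal/mol above the complex of the two partners; H3-C5 measures 1.87 Å (bond order 0.05), H6-N4 measures 1.56 Å (0.19), H3-C3 measures 1.11 Å (0.88), O6-H6 measures 1.00 Å (0.69).

Where does the transition state lie? The transition state lies at 45% of the stretch of the path in which the bonds change. The climb to the transition state comes out as a 37.7 kcal/mol barrier above the complex of the two partners, in electronic energy at ωB97M-V/def2-TZVP//B3LYP-D3(BJ)/def2-SVP in the gas phase. On the path itself the climb is a 31.9 kcal/mol barrier above the complex of the two partners, in electronic energy at B3LYP-D3(BJ)/def2-SVP in the gas phase. The blind forecast of 39.0 kcal/mol for the barrier in electronic energy above the complex of the two partners at B3LYP-D3(BJ)/def2-SVP in the gas phase proved 7.1 kcal/mol too high. Next, the position of the transition state: the blind forecast that the transition state would be central holds: judged by how far the bond changes have come at the transition state, 55% on average (under 40% early, over 60% late), the transition state is central; the per cent of the stretch says where it lies on the way, which is another measure.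

Do the bonds change together or one after the other? Along the path H3-C5 lags behind H6-N4, and along the path O6-H6 changes before H3-C3. At H6, O6-H6 has made half of its change by 32% of the stretch of the path in which the bonds change, and H6-N4 has made half of its change by 32% of that stretch. At H3, H3-C3 has made half of its change by 52% of that stretch, and H3-C5 has made half of its change by 54% of that stretch. The blind forecast that O6-H6 would change before H3-C5 along the path has the numbers leaning in its favour: they put O6-H6 ahead, though not by enough on every measure for a firm call. The forecast that the path would run in two stages does not hold: the path runs in one stage.

The bonds to read now are H3-C5 and H6-N4: once 98% of the stretch of the path in which the bonds change lies behind, the electronic energy at B3LYP-D3(BJ)/def2-SVP in the gas phase has come to 17.8 kcal/mol above the complex of the two partners; H3-C5 measures 1.13 Å (bond order 0.84), H6-N4 measures 1.02 Å (0.87), H3-C3 measures 1.89 Å (0.07), O6-H6 measures 1.88 Å (0.04). From the point at 98% of that stretch the energy has 4.7 kcal/mol yet to fall to the minimum at the product end of the path. The calculation gives a 13.1 kcal/mol reaction energy between the minima at the two ends of the path, in electronic energy at B3LYP-D3(BJ)/def2-SVP in the gas phase.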